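At the reactant end of the path, before any bond has started to change, there are two molecules, and the whole step can be written from their structures: `c1ccc([C:8]#[N+:2][CH2-:4])cc1.Brc1ccc([C:9]#[CH:7])cc1>>Brc1ccc([C:9]2=[CH:7][C:8](c3ccccc3)=[N:2][CH2:4]2)cc1`. As drawn, from left to right, this step is a 1,3-dipolar cycloaddition of a nitrile ylide to an alkyne.

The nitrile ylide is `[CH2-:4][N+:2]#[C:8]c1ccccc1`. Its chain of three atoms runs C8, N2, C4. C8 carries an unsubstituted phenyl ring and no hydrogen, and a triple bond joins it to N2. N2 bears the formal positive charge and has no substituent beyond its two neighbours in the chain. C4 is a methylene end: it carries two hydrogens and the formal negative charge, and a single bond, as drawn, joins it to N2.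

The alkyne is `[CH:7]#[C:9]c1ccc(Br)cc1`. The two ends of its triple bond, C7-C9, are different. C7 carries one hydrogen and no other substituent. C9 carries a phenyl ring and no hydrogen, and that ring bears a bromine at its para position, on the ring carbon opposite the one bonded to C9. Among the four carbons that take up new bonds, then, C8 and C9 each carry a benzene ring, while C4 and C7 carry hydrogen alone.

Two bonds form in this step, and no bond breaks. C8-C7 forms between the phenyl-bearing carbon of the ylide and the hydrogen-bearing carbon of the alkyne. C4-C9 forms between the methylene end of the ylide and the alkyne carbon that bears the bromophenyl ring. C7-C9, a triple bond in the alkyne, is drawn as a double bond in the product.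

The product is `Brc1ccc([C:9]2=[CH:7][C:8](c3ccccc3)=[N:2][CH2:4]2)cc1`. It contains a ring of five atoms, which in order are C9, C7, C8, N2 and C4. A double bond joins N2 to C8 in this ring, and C4 stands as a methylene group between N2 and C9. The drawn product has no formal charges. The hydrogen on C7, the phenyl ring on C8 and the bromophenyl ring on C9 all remain where they stood in the two starting molecules, and the bond to bromine stays as it was.

Energies are electronic, at B3LYP-D3(BJ)/def2-SVP in the gas phase, counted from the complex of the two partners; how far a bond has come means the share made of its change in Wiberg bond order between the path's two ends. The step has a barrier of 8.9 kcal/mol and a reaction energy of -89.6 kcal/mol. At the saddle point C8-C7 measures 2.33 Å (bond order 0.24) and C4-C9 measures 2.67 Å (bond order 0.15). On the mean the two forming bonds have come 18% of their way at the saddle point; the 69 steps of its class computed alike show a median of 17%, eight of ten between 15% and 20%: this step lies inside that span. Cut in two at their median reaction energy, -89.7 kcal/mol, these steps part so: the more downhill half has its saddle points at a median of 16%, the other half at 19%: in this class the bonds have come less far at the saddle points of the more downhill steps; this step is of the less downhill half. Beside two other classes computed alike, from the most downhill on, each with its median reaction energy and the median of how far the bonds have come at its saddle points: this step's class, 69 steps: -89.7 kcal/mol, 17%; a 1,3-dipolar cycloaddition of a nitrile oxide to an alkene, 1,479 steps: -34.6 kcal/mol, 26%; a loss of carbon dioxide from a 1,3,4-oxathiazol-2-one to a nitrile sulfide, 201 steps: +8.4 kcal/mol, 62%. In this step's class the bonds have come within 3 points of the class's median in eight of ten or more of the steps: so much to allow for on a next step of the class; less far the more downhill that next step is. At the more reliable ωB97M-V/def2-TZVP the median reaction energy for the 1,3-dipolar cycloaddition of a nitrile oxide to an alkene would be about -45 kcal/mol in place of -34.6 kcal/mol. At ωB97M-V/def2-TZVP the median reaction energy for the loss of carbon dioxide from a 1,3,4-oxathiazol-2-one to a nitrile sulfide would be about +17 kcal/mol in place of +8.4 kcal/mol.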